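`[N-:2]=[N+:3]=[O:1].C1CC1[CH:8]=[CH2:6]>>C1CC1[C@@H:8]1[N:2]=[N:3][O:1][CH2:6]1`

`[N-:2]=[N+:3]=[O:1].C[Si](C)(C)O[CH:8]=[CH2:6]>>C[Si](C)(C)O[C@@H:8]1[N:2]=[N:3][O:1][CH2:6]1`

The two reactions drawn here belong to one class: read from left to right, each is a 1,3-dipolar cycloaddition of nitrous oxide to an alkene.

The two structures differ at one place, the group on C8: the cyclopropyl member carries a three-membered carbon ring there, joined through one ring carbon, and the trimethylsiloxy member carries an oxygen that leads on to a silicon with three methyl groups. That group sits directly on a reacting atom: C8 gains a bond. Everything else in the drawings is shared. The partner in both is nitrous oxide, a three-atom chain with N2 at one end, N3 in the middle and O1 at the other end; N2 carries the formal negative charge and N3 the formal positive one. The alkene in both is a terminal one: C8 is doubly bonded to C6, a methylene end with no substituent. Two bonds form: O1-C6 forms between the oxygen and the methylene end, and N2-C8 forms between the end nitrogen and the substituted carbon. O1-N3 drops to a single bond, and C6-C8 drops to a single bond. Each product is a five-membered ring running C8, N2, N3, O1, C6, with a double bond between the two nitrogens. C8 is now a ring carbon that keeps its hydrogen and its group.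

Each structure is optimised at B3LYP-D3(BJ)/def2-SVP, and the harmonic frequencies are computed on it at the same level; every barrier below is computed at B3LYP-D3(BJ)/def2-SVP in the gas phase; a barrier means, for both members, the height above the separated molecules; two barriers that lie 1.0 kcal/mol or less apart count as too close to call; a zero-point-corrected energy holds the electronic energy and the zero-point energy of the harmonic vibrations.

The barriers in electronic energy are 24.8 kcal/mol for the cyclopropyl member and 25.8 kcal/mol for the trimethylsiloxy member; with 1.0 kcal/mol between the two, the barriers are too close to call.

In the zero-point-corrected energy one finds a barrier of 25.9 kcal/mol for the cyclopropyl member and of 27.0 kcal/mol for the trimethylsiloxy member; the gap is 1.1 kcal/mol, and the lower barrier is the cyclopropyl member's.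

The cyclopropyl member's barrier moves by +1.1 kcal/mol from electronic energy to the zero-point-corrected energy, the trimethylsiloxy member's by +1.2 kcal/mol; the trimethylsiloxy member's barrier less the cyclopropyl member's makes a gap of +1.0 kcal/mol before the change and of +1.1 kcal/mol after, a move of 0.1 kcal/mol.

With 107 pairs of 124 reactions of this class counted, the sizes of the moves have these medians: 1.0 kcal/mol for a barrier, 0.1 kcal/mol for a gap; for eight of ten gaps the move is 0.2 kcal/mol or less; 56 of the pairs have a gap that is called in electronic energy: in the zero-point-corrected energy the order is kept in 54 of these, turned round in none and too close to call in 2; the count holds this pair too.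

For a further pair of this class, take the gap in electronic energy as the estimate of the gap in the zero-point-corrected energy, usually to within 0.2 kcal/mol; a barrier by itself moves by 1.0 kcal/mol in the median, at least twice as far as a gap (0.1 kcal/mol); these numbers leave aside how near the harmonic treatment comes to the truth.

This pair's own move of the gap, 0.1 kcal/mol, lies within the 0.2 kcal/mol of eight in ten; in electronic energy the two are too close to call; in the zero-point-corrected energy the cyclopropyl member has the lower barrier.

How often such an estimate holds was counted on some computed cases of the class; for further cases it may hold less often.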